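`O1[C@@H](n2c([nH]c(=O)c(n2)/[CH:9]=[NH+:4]\c2ccc(cc2)OC)=O)C[C@@H](O)[C@H]1CO.[c:1]1(C)[cH:5][cH:7]c[nH:6]1.c1(OP(=O)(Oc2ccccc2)[O-])ccccc1`

How high is the barrier for this step, and how far apart do C9 and C5 stand at its transition state: `O1[C@@H](n2c([nH]c(=O)c(n2)/[CH:9]=[NH+:4]\c2ccc(cc2)OC)=O)C[C@@H](O)[C@H]1CO.[c:1]1(C)[cH:5][cH:7]c[nH:6]1.c1(OP(=O)(Oc2ccccc2)[O-])ccccc1>>c1(c(=O)[nH]c(=O)n(n1)[C@H]1C[C@@H](O)[C@H](O1)CO)[C@H:9]([NH:4]c1ccc(cc1)OC)[C@@H:5]1[C:1](C)=[NH+:6]C=[CH:7]1.c1ccc(cc1)OP(=O)([O-])Oc1ccccc1`?

Let us take that patiently. Seeing only the structures, the forecaster thought of a strong electrophile at C9. It reasoned that C9 bore the positive charge of the protonated imine. The forecaster argued that the ring on C9 would withdraw electron density and lower the acceptor orbital. The para-methoxyphenyl group on N4 should temper this somewhat. The forecaster reasoned that the diphenyl phosphate would pull the proton on N4 toward itself. That pull should make the partner look like a neutral imine with a bound acid. The forecaster judged the pyrrole electron-rich, but it expected attack at a beta position. The cation from this attack should be less delocalised than the one from alpha attack, though the methyl group should help it. The forecaster thought that charge moving onto the ring and away from the anion would be costly. The forecaster inferred a barrier from these opposing factors. Since the electrophile should be tamed and the step should not be strongly downhill, the forecaster guessed a length for the forming C9-C5 bond.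

Now look at the drawing itself. The drawing shows an addition of an indole or pyrrole to an iminium ion, with a phosphate beside both. In the reactants, N4 is double-bonded to C9 and carries the positive charge. In the product, C9-C5 is a new bond, N4-C9 turns into a single bond, and C1-N6 becomes a double bond that carries the positive charge on N6. The diphenyl phosphate stands unchanged on both sides.

For the energies, counting starts at the path's first minimum, with gas-phase electronic energy, if nothing else is said; at the reactant end the molecules form one complex. The coordinates and energies rest on OrbMol v2, a neural network potential. For the height of this step, the computation yields a barrier of 8.9 kcal/mol. The blind forecast of 13.0 kcal/mol for the barrier lies 4.1 kcal/mol over the calculated value. Next comes a reaction energy that comes to 2.7 kcal/mol from start to end of the path, where the products remain together as an ion pair. A single starting conformer lies behind the barrier.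

To compare the bonds, note that the Wiberg bond orders are those of GFN2-xTB. Around C9, the saddle point has C9-C5 with a bond order of 0.37 at the saddle and N4-C9 with a bond order of 1.36. The pyrrole ring carries C5-C1 with a bond order of 1.20, C5-C7 with a bond order of 1.20 and C1-N6 with a bond order of 1.41.

That leaves your second question, the distance. The optimised structures show C9-C5 at 1.61 Å at the path's product end and a C9-C5 distance of 2.10 Å in the transition state. The guess of 2.10 Å for C9-C5 is exactly the calculated value. The potential was fitted to ωB97M-V in def2-TZVPD. The energy of the saddle point was raised by four tenths of a kcal/mol, a correction fitted to DFT on related steps.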